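`C[C:9](C[CH:7]=[O:6])([NH2:1])[CH2:5]O`

Look at C9 in this step and you find four different groups on one carbon: a methyl group, the amino group with N1, the hydroxymethyl group with C5, and a methylene that links it to the aldehyde carbon C7, which carries O6: `C[C:9](C[CH:7]=[O:6])([NH2:1])[CH2:5]O>>[H]/[N:1]=[C:9](\C)C[CH:7]([OH:6])[CH2:5]O`. The steps of one class all share one pattern of changing bonds between the same elements; in this step a carbon-carbon bond forms, a hydrogen-oxygen bond forms, a carbon-carbon bond breaks, a hydrogen-nitrogen bond breaks, a carbon-nitrogen single bond becomes a double bond and a carbon-oxygen double bond becomes a single bond; the members are steps that start from one molecule, taken from a public data set and computed anew. In the steps of one class the same bonds change and the same ones share an atom; the members have at most 10 non-hydrogen atoms.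

What is the reactant? It is an open-chain amino aldehyde with one hydroxyl group, and that hydroxyl group sits on C5. Which atoms do you watch? H1 is one of the two hydrogens on N1. C7 is double-bonded to O6 and carries one hydrogen. C5 is a methylene, bonded to C9 and to its hydroxyl oxygen.

What has to change among the carbons? C9-C5 breaks and C5-C7 forms: the hydroxymethyl group changes carbon. And which hydrogen changes partner? N1-H1 breaks and O6-H1 forms. C9-N1 rises to a double bond, and C7-O6 drops to a single bond. At the saddle point the reacting atoms form a ring of six atoms: C9, N1, H1, O6, C7 and C5.

What do you hold in the product? An open-chain imine that is also a diol: N1 bears one hydrogen, and C7 now bears a hydroxyl group of its own and the hydroxymethyl group.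

The two barriers told here count from the minimum at the reactant end of the path; in this class one molecule passes through the saddle point; all at B3LYP-D3(BJ)/def2-SVP, geometries and harmonic frequencies too, as an ideal gas at 298.15 K and 1 atm. A free energy of activation holds more than the electronic barrier: the changes in zero-point energy and thermal enthalpy, and the entropy change times minus the temperature. This step has an electronic barrier of 61.5 kcal/mol; in free energy it stands at 59.0 kcal/mol: a correction of -2.5 kcal/mol. The entropy term alone comes to -0.1 kcal/mol: a single molecule keeps its translation and nearly all its rotation on the way to the saddle point. Counted over 53 of the class's steps, the correction has a median of -2.5 kcal/mol; the middle four fifths reach from -3.8 kcal/mol to -1.2 kcal/mol; the step told here lies inside that range. The rule to carry over: electronic barrier less 2.5 kcal/mol gives the barrier in free energy, within 1.3 kcal/mol for at least four in five counted steps. 61.5 kcal/mol less 2.5 kcal/mol leaves 59.0 kcal/mol; computed: 59.0 kcal/mol; the gap, 0.0 kcal/mol, lies inside the margin. On the same geometries the more reliable ωB97M-V/def2-TZVP gives this step an electronic barrier of 69.4 kcal/mol.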